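`C/[N:8]=[N+:1](\C)[N-:6]c1c(F)c(F)c(F)c(F)c1F.Cl[C:5]#[CH:4]>>C[N:8]1[N:1](C)[N:6](c2c(F)c(F)c(F)c(F)c2F)[CH:4]=[C:5]1Cl`

`C/[N:8]=[N+:1](\C)[N-:6]c1cc(F)cc(F)c1.Cl[C:5]#[CH:4]>>C[N:8]1[N:1](C)[N:6](c2cc(F)cc(F)c2)[CH:4]=[C:5]1Cl`

One class holds both reactions shown: taken from left to right as drawn, either one is a 1,3-dipolar cycloaddition of an azimine to an alkyne.

Same in both members: the left-hand side is two molecules. One is the alkyne, with chlorine on C5, hydrogen on C4 and a triple bond between them. The other is the azimine, a chain of three nitrogens in the order N8, N1, N6, with a methyl group on N8 and another on N1. N8-N1 is drawn as a double bond, N1 has a formal plus charge and N6 a formal minus charge.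

The right-hand side is one molecule, a five-membered ring of N8, N1, N6, C4 and C5, with no formal charges. Two new bonds close that ring: N8-C5 forms and N6-C4 forms. N8-N1 drops to a single bond, and C5-C4 is a double bond on this side. No pair of atoms bonded on the left comes apart on the right.

The one change between the members is the phenyl group on N6. In the pentafluorophenyl member, fluorine stands on all five ring carbons other than the one bonded to N6. In the 3,5-difluorophenyl member, fluorine stands on two ring carbons and hydrogen on the other three. On each side of each reaction the group sits directly on N6, an atom with a new bond on the right; its fluorines are further off.

The structures of reactants and products were optimised once, at B3LYP-D3(BJ)/def2-SVP, and their harmonic frequencies come from that level too; both reaction energies are defined alike: the difference between the separate, relaxed molecules of the two sides, with the left-hand side subtracted; the reaction energies compared come from the single level B3LYP-D3(BJ)/def2-SVP, for the gas phase; a difference of 1.0 kcal/mol or less is too close to call; above that, the lower reaction energy is the more negative or less positive one; the conditions behind a free energy are an ideal gas at 1 atm for each molecule, and 298.15 K; a product that is one molecule has less free motion than the two reactants had, and only the free energy counts that loss of entropy.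

The pentafluorophenyl member has a reaction energy of -59.1 kcal/mol in electronic energy, the 3,5-difluorophenyl member one of -61.6 kcal/mol: the 3,5-difluorophenyl member is lower in reaction energy by 2.5 kcal/mol.

In free energy the reaction energy of the pentafluorophenyl member is -44.1 kcal/mol and that of the 3,5-difluorophenyl member -46.2 kcal/mol; the difference comes to 2.1 kcal/mol, and the lower value belongs to the 3,5-difluorophenyl member.

The difference, the 3,5-difluorophenyl member's reaction energy less the pentafluorophenyl member's, is what a formal exchange would cost or give: the 3,5-difluorophenyl member's reaction forwards together with the pentafluorophenyl member's backwards.

As the kind of energy changes, the pentafluorophenyl member's reaction energy shifts by +15.0 kcal/mol, the 3,5-difluorophenyl member's by +15.4 kcal/mol; the difference between the two changes by 0.4 kcal/mol, from -2.5 kcal/mol to -2.1 kcal/mol.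

Within the class (570 counted pairs from 377 reactions), one reaction energy shifts by 17.1 kcal/mol and a pair's difference by 0.7 kcal/mol (median sizes); in eight pairs out of ten the difference changes by 1.3 kcal/mol at most; of 447 pairs with a lower member in electronic energy, that member is still the lower in free energy in 418, the other one in 1, and the call is too close in 28; that count includes this pair.

If the pair is a new one of this class, the difference in electronic energy is kept as the estimate in free energy, with 1.3 kcal/mol either way covering eight cases out of ten; of the 447 ranked pairs the ranking survives in 418; single reaction energies are shifted at least twice as much, 17.1 kcal/mol against 0.7 kcal/mol in the median; the counts compare one setting with the other and give no verdict on the harmonic treatment.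

Held against that rule, this pair's difference changes by 0.4 kcal/mol, within the rule's 1.3 kcal/mol; the ranking is the same both times: the 3,5-difluorophenyl member lies lower in electronic energy and in free energy.

How often such an estimate holds was counted on some computed cases of the class; for further cases it may hold less often.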